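`COc1ccc([C:8]#[CH:1])cc1.C[S:4][OH:2]>>COc1ccc(/[CH:8]=[CH:1]/[S@:4](C)=[O:2])cc1`

`FC(F)(F)[C:8]#[CH:1].C[S:4][OH:2]>>C[S@@:4](/[CH:1]=[CH:8]/C(F)(F)F)=[O:2]`

The two reactions shown share their class: either one, taken from left to right as drawn, is a syn addition of a sulfenic acid to an alkyne over five centres, giving the vinyl sulfoxide.

One change separates the two drawings: the group on C8 is a 4-methoxyphenyl ring in the 4-methoxyphenyl member and a trifluoromethyl group in the trifluoromethyl member. The left-hand side of each reaction holds two molecules. One is a terminal alkyne, with C8 triple-bonded to C1 and a hydrogen on C1. The other is the sulfenic acid, the same in both members: a methyl group on S4, S4 bonded to O2, and H2 on O2. The right-hand side holds one molecule, the vinyl sulfoxide. For both members, the right-hand side has two bonds that the left-hand side lacks, C8-H2 and C1-S4, and O2-H2 is gone. C8-C1 is drawn double there, and the sulfur-oxygen bond is drawn double as well. The changed group sits directly on C8 on both sides, an atom that gains a bond to H2. It stands next to C1, the atom that takes up S4. In the 4-methoxyphenyl member a ring carbon is the atom bonded to C8, and the methoxy group is further off, across the ring. In the trifluoromethyl member the carbon bonded to C8 carries the three fluorines.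

What is compared throughout is the electronic reaction energy in the gas phase; two reaction energies within 1.0 kcal/mol of each other are too close to call; otherwise the more negative one is named as the lower; at neither level is a structure relaxed again: reactants and products stand as optimised at B3LYP-D3(BJ)/def2-SVP; for both members the reaction energy is taken between the separate, relaxed molecules of the two sides, right-hand side less left-hand side.

At B3LYP-D3(BJ)/def2-SVP the 4-methoxyphenyl member shows a reaction energy of -26.6 kcal/mol, the trifluoromethyl member one of -32.3 kcal/mol; the trifluoromethyl member's reaction energy is the lower of the two, by 5.7 kcal/mol.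

The 4-methoxyphenyl member has a reaction energy of -33.0 kcal/mol at B3LYP-D3(BJ)/def2-TZVP, the trifluoromethyl member one of -39.2 kcal/mol; the difference comes to 6.2 kcal/mol, and the lower value belongs to the trifluoromethyl member.

Subtracting the 4-methoxyphenyl member's reaction energy from the trifluoromethyl member's gives the energy of a formal exchange: the trifluoromethyl member's reaction forwards, the 4-methoxyphenyl member's backwards.

The step from B3LYP-D3(BJ)/def2-SVP to B3LYP-D3(BJ)/def2-TZVP changes the reaction energy of the 4-methoxyphenyl member by -6.4 kcal/mol and that of the trifluoromethyl member by -6.9 kcal/mol; that takes the difference from -5.7 kcal/mol to -6.2 kcal/mol: a change of 0.5 kcal/mol.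

For 279 counted pairs from 200 reactions of the class, signs aside, the median is 5.9 kcal/mol for a reaction energy's shift and 0.5 kcal/mol for a difference's change, and 1.2 kcal/mol bounds the change in eight pairs out of ten; a lower member can be named at B3LYP-D3(BJ)/def2-SVP in 191 pairs: at B3LYP-D3(BJ)/def2-TZVP the same member is lower in 155, the other in none, and the call is too close in 36; the pairs counted for the class include this pair.

Given a further pair from this class, the difference at B3LYP-D3(BJ)/def2-SVP is kept as the estimate at B3LYP-D3(BJ)/def2-TZVP, with 1.2 kcal/mol either way covering eight cases out of ten; in 155 of the 191 ranked pairs the lower member stays the same; one reaction energy alone shifts by 5.9 kcal/mol in the median, at least double the 0.5 kcal/mol of a difference; the counts compare one setting with the other and give no verdict on either level.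

This pair: a change of 0.5 kcal/mol in the difference, within the 1.2 kcal/mol that covers eight pairs in ten; the ranking is the same both times: the trifluoromethyl member lies lower at B3LYP-D3(BJ)/def2-SVP and at B3LYP-D3(BJ)/def2-TZVP.

How often such an estimate holds was counted on some computed cases of the class; for further cases it may hold less often.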